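On seeing the two structures, the forecaster thought of a ring closure in one go between a linear three-atom unit and a plain terminal alkene. The reaction is `C1CC1[C:8]#[N+:3][O-:5].COC[CH:1]=[CH2:2]>>COC[C@H:1]1[C:8](C2CC2)=[N:3][O:5][CH2:2]1`. To fix the names, partner A is `[O-:5][N+:3]#[C:8]C1CC1`, which bears N3, O5 and C8, and partner B is `[CH2:2]=[CH:1]COC`, which bears C1 and C2. In partner A a cyclopropyl ring hangs on C8, and C8 is tied to N3, which carries the formally negative O5. In partner B the methoxymethyl group sits on C1, and C2 is the free methylene end. Two new bonds are drawn in the product: C8-C1 forms, and O5-C2 forms. The product ring counts five atoms as drawn, with the methoxymethyl group on the ring carbon next to C8.

The forecaster reasoned that the methoxymethyl group would act like an ordinary alkyl group, with its ether oxygen expected to sit at a distance where it should do nothing much to the double bond. It thought that the cyclopropyl group would steady the three-atom unit somewhat, and that this too should leave the electronics nearly untouched. The forecaster pictured both new bonds at the usual distances of such ring closures, and it expected the carbon-carbon contact to be slightly the longer of the two. The forecaster mistook the carbon end of the three-atom unit for the more nucleophilic end, which in a nitrile oxide like this one is the oxygen, and argued from that premise that the carbon's interaction should develop at a greater distance. For the barrier, the forecaster assumed the usual height for this kind of reaction counted from two free molecules, with the price of bringing two molecules together expected to be part of it. On the look of the saddle point, the forecaster judged that the bonding needed to get there would be fairly advanced, and it concluded that the transition state should be called central.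

Now to what the optimised structures say, starting with geometry. At the saddle point the reacting atoms form a ring of five atoms, and the calculation finds a C8-C1 distance of 2.23 Å at the transition state. On this carbon-carbon contact, the forecast of 2.28 Å for C8-C1 is 0.05 Å longer than the calculated value and counts as a hit. The other closing contact shows an O5-C2 distance of 2.27 Å. The forecast of 2.22 Å for O5-C2 is 0.05 Å shorter than the calculated value and counts as a hit. For scale, the finished ring has a C8-C1 distance of 1.52 Å at the product end of the path and an O5-C2 distance of 1.44 Å. The vibration that carries the system over the top is a single imaginary frequency of 406i cm-1.

The next question is what the climb costs. A word on conventions: energies are given in free energy (low modes after Grimme, 1 M) at ωB97M-V/def2-TZVP//B3LYP-D3(BJ)/def2-SVP in the gas phase, unless something else is named, and a barrier is counted from the separated molecules. Pulling the cost apart in electronic energy, the 19.0 kcal/mol of electronic energy to distort partner A, the 6.4 kcal/mol of electronic energy to distort partner B and the electronic interaction energy of -16.6 kcal/mol between them add up to the barrier of 8.8 kcal/mol in electronic energy above the separated molecules at B3LYP-D3(BJ)/def2-SVP in the gas phase. Between the two molecules, the electronic distortion energy of partner B at B3LYP-D3(BJ)/def2-SVP in the gas phase, 6.4 kcal/mol, is smaller than that of partner A, 19.0 kcal/mol. With the thermal terms included, the computed climb is a barrier of 26.0 kcal/mol in free energy (low modes after Grimme, 1 M) above the separated molecules at ωB97M-V/def2-TZVP//B3LYP-D3(BJ)/def2-SVP in the gas phase. As to the height, the blind forecast of 24.0 kcal/mol for the barrier in free energy (low modes after Grimme, 1 M) above the separated molecules at ωB97M-V/def2-TZVP//B3LYP-D3(BJ)/def2-SVP in the gas phase lies 2.0 kcal/mol under the calculated value and counts as a hit. Beyond the saddle point the ring closure ends with a reaction energy of -33.3 kcal/mol in free energy (low modes after Grimme, 1 M) between the separate, relaxed molecules of the two sides at ωB97M-V/def2-TZVP//B3LYP-D3(BJ)/def2-SVP in the gas phase.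

What remains is how far the bonding has come at the top. For what follows, the charges are IAO charges and the bond orders are of Wiberg's kind, in the IAO basis, at B3LYP-D3(BJ)/def2-SVP. The two new contacts carry a bond order of 0.30 for C8-C1 at the transition state and a bond order of 0.25 for O5-C2. The old multiple bonds of the two partners stand at a bond order of 2.09 for C8-N3 and a bond order of 1.64 for C1-C2. On average the two forming bonds stand at 28% of their change in bond order. Concerning the position of the saddle point along the path, the blind forecast that the transition state would be central does not hold: the transition state is early.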